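How far along its path does the saddle point of this step lie, how does that position go with the reaction energy, and does this step stand with the others of its class?

Begin at the reactant end of the path, before any bond has started to change: the reacting atoms form an open chain of five. The step as drawn is `C[Si](C)(C)C[C:8](/[CH:7]=[N:5]/C)=[N+:1]=[N-:9]>>C[Si](C)(C)C[c:8]1[cH:7][n:5](C)[n:9][n:1]1`. The step drawn here, read from left to right, is a ring closure of an alpha-diazoimine to a 1,2,3-triazole.

The reactant `C/[N:5]=[CH:7]/[C:8](C[Si](C)(C)C)=[N+:1]=[N-:9]` is one molecule, neutral overall, that holds a diazo group and an imine on neighbouring carbons. C8 is the diazo carbon: it is doubly bonded to N1, and N1 is doubly bonded to the terminal atom N9. As drawn, N1 bears a formal positive charge and N9 a formal negative charge. C7 is the imine carbon: it is joined to C8 by a single bond, carries one hydrogen and is doubly bonded to N5. N5 is the imine nitrogen and carries a methyl group. C8 also bears a trimethylsilylmethyl group: a methylene carbon is bonded directly to C8, and that carbon is bonded to a silicon atom carrying three methyl groups. N1 and N9 carry no substituent. Read along the chain, the atoms run N5, C7, C8, N1, N9, so N5 and N9 are its two ends, with three atoms between them.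

One bond forms in this step: N5-N9 joins the two ends of the chain, so a ring closes. Nothing breaks outright, and every atom of the chain stays bonded to its neighbours. In a Kekulé drawing of the product, N5-C7 and C8-N1 each drop to a single bond and C7-C8 rises to a double bond.

The product `C[n:5]1[cH:7][c:8](C[Si](C)(C)C)[n:1][n:9]1` is the triazole. Its ring has five atoms, three nitrogens and two carbons. Going round that ring, N5 carries the methyl group, C7 its hydrogen and C8 the trimethylsilylmethyl group, while N9 and N1 are the two bare ring nitrogens between N5 and C8. The formal charges of the reactant are gone from the drawing. The methyl group on N5 and the trimethylsilylmethyl group on C8 are carried over unchanged from the reactant.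

Counted from the minimum at the reactant end of the path, the energies are electronic, at B3LYP-D3(BJ)/def2-SVP in the gas phase; how far a bond has come is measured by the share made of its change in Wiberg bond order from end to end of the path. 7.9 kcal/mol up to the saddle point, -25.9 kcal/mol from end to end of the path. The saddle point has N5-N9 at 2.28 Å (bond order 0.31). The forming bond has come 20% of its way at the saddle point; the 54 steps of its class computed alike show a median of 20%, eight of ten between 16% and 23%: this step lies inside that span. These steps split at their median reaction energy, -22.4 kcal/mol: the more downhill half has its saddle points at a median of 19%, the other half at 21%: in this class the bonds have come less far at the saddle points of the more downhill steps; this step is of the more downhill half. Beside two other classes computed alike, from the most downhill on, each with its median reaction energy and the median of how far the bonds have come at its saddle points: a 1,3-dipolar cycloaddition of a nitrile sulfide to an alkyne, 205 steps: -75.4 kcal/mol, 18%; this step's class, 54 steps: -22.4 kcal/mol, 20%; a 1,5-electrocyclisation of a vinyldiazo compound to a 3H-pyrazole, 58 steps: -2.4 kcal/mol, 41%. At the more reliable ωB97M-V/def2-TZVP the median reaction energy for the 1,3-dipolar cycloaddition of a nitrile sulfide to an alkyne would be about -83 kcal/mol in place of -75.4 kcal/mol. At ωB97M-V/def2-TZVP the median reaction energy for the 1,5-electrocyclisation of a vinyldiazo compound to a 3H-pyrazole would be about -9 kcal/mol in place of -2.4 kcal/mol.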